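At the reactant end of the path stands `CC(=O)O/[CH:5]=[CH:6]/[O:2][CH2:9][CH:1]=[CH2:8]`, with every bond still as drawn. O2 links the methylene carbon C9 of an allyl group to the vinylic carbon C6. C6 is doubly bonded to C5, and C5 carries the acetoxy group. On the allyl side C9 is singly bonded to C1, and C1 is doubly bonded to the terminal methylene carbon C8. The product is `CC(=O)O[C@H:5]([CH2:8][CH:1]=[CH2:9])[CH:6]=[O:2]`, an aldehyde whose neighbouring carbon C5 holds both the acetoxy group and the allyl chain, now attached through C8.

Comparison of the two structures gives the list of changes. C5-C8 forms. O2-C9 breaks. C6-O2 rises to a double bond, and so does C9-C1. C5-C6 drops to a single bond, and so does C1-C8. The atoms O2, C6, C5, C8, C1 and C9 are the ones involved, and at the transition state the reacting atoms form a ring of six atoms in a boat shape.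

Three questions remain open. How high is the barrier? Where on the path does the transition state lie? Do the forming and the breaking bond change together, or one after the other?

Two conventions are needed to follow the path: the level is B3LYP-D3(BJ)/def2-SVP in the gas phase and the energies are given in electronic energy, unless something else is named; a barrier is counted from the minimum at the reactant end of the path; by bond order is meant the Wiberg bond order in the IAO basis, by charge the IAO charge.

The two things to look at near the start of the stretch are the distance between the carbon termini C5 and C8 and the state of the ether bond O2-C9. In the calculation, 4% into the stretch of the path in which the bonds change, the electronic energy at B3LYP-D3(BJ)/def2-SVP in the gas phase stands at 15.9 kcal/mol above the minimum at the reactant end of the path; C5-C8 is 2.73 Å long (bond order 0.03), O2-C9 is 1.53 Å long (0.84).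

The next thing to look at is the top of the profile. Where is it placed? On the computed path, the transition state lies at 39% of the stretch of the path in which the bonds change. The climb to it comes out as a 28.1 kcal/mol barrier in electronic energy above the minimum at the reactant end of the path at B3LYP-D3(BJ)/def2-SVP in the gas phase. A single-point energy on the same geometry yields a 34.2 kcal/mol barrier in electronic energy above the minimum at the reactant end of the path at ωB97M-V/def2-TZVP//B3LYP-D3(BJ)/def2-SVP in the gas phase.

Beyond the saddle point the same two bonds are worth a second look, and with them the energy. The optimised path shows that 49% into the stretch of the path in which the bonds change, the electronic energy at B3LYP-D3(BJ)/def2-SVP in the gas phase stands at 27.1 kcal/mol above the minimum at the reactant end of the path; C5-C8 is 2.36 Å long (bond order 0.37), O2-C9 is 2.12 Å long (0.25).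

The question of sequence is still open. One mark for each bond is the place at which its change has reached the midpoint. For the breaking bond, O2-C9 is half changed at 33% of the stretch of the path in which the bonds change. For the forming bond, C5-C8 is half changed at 59% of that stretch. As for the sequence, along the path O2-C9 changes before C5-C8.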